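`Cl[C:8]([CH:2]=[C:4]=[O:7])=[O:6].CC(C)[C:3](C)=[O:1]>>CC(C)[C@:3]1(C)[O:6][C:8](Cl)=[CH:2][C:4](=[O:7])[O:1]1`

`Cl[C:8]([CH:2]=[C:4]=[O:7])=[O:6].C[C:3](C(F)(F)F)=[O:1]>>C[C@:3]1(C(F)(F)F)[O:6][C:8](Cl)=[CH:2][C:4](=[O:7])[O:1]1`

Taken from left to right as drawn, the one reaction is a [4+2] cycloaddition of an alpha-oxoketene with a carbonyl compound to a 1,3-dioxin-4-one and so is the other.

Same in both reactions: the left-hand side holds the same alpha-oxoketene, where C8 bears chlorine and O6 and is joined through C2 to C4, and C4 ends in O7. Beside it stands a methyl ketone with its carbonyl between C3 and O1. The right-hand side is a single molecule with a six-membered ring. Ring order: C3, O6, C8, C2, C4, O1. New on the right are O6-C3 and C4-O1, and these two bonds close the ring. C8-C2 rises to a double bond. O6-C8 drops to a single bond. C2-C4 drops to a single bond. C3-O1 drops to a single bond. No pair of atoms bonded on the left-hand side comes apart on the right-hand side. One group separates the two reactions: the isopropyl member has an isopropyl group on C3, and the trifluoromethyl member has a trifluoromethyl group there. On the left-hand side this group sits directly on the carbonyl carbon C3, an atom whose bonds change. On the right-hand side it is still on C3, now the ring carbon bonded to both O1 and O6.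

The reaction energies compared are electronic ones, for the gas phase; lower means further towards the negative; at 1.0 kcal/mol or less apart, two reaction energies are too close to call; one definition serves both members: right-hand side less left-hand side, taken between the separate, relaxed molecules of the two sides; the structures of reactants and products were optimised once, at B3LYP-D3(BJ)/def2-SVP, and both levels use them.

At B3LYP/def2-SVP the reaction energy of the isopropyl member is -13.0 kcal/mol and that of the trifluoromethyl member -14.1 kcal/mol: a difference of 1.1 kcal/mol, and the trifluoromethyl member lies lower.

The isopropyl member's reaction energy at B3LYP-D3(BJ)/def2-SVP amounts to -20.2 kcal/mol, the trifluoromethyl member's to -20.2 kcal/mol; the two are the same to the tenth: too close to call.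

The difference, the trifluoromethyl member's reaction energy less the isopropyl member's, is itself a reaction energy: that of a formal exchange, the trifluoromethyl member's reaction run forwards and the isopropyl member's run backwards.

On going from B3LYP/def2-SVP to B3LYP-D3(BJ)/def2-SVP the reaction energy of the isopropyl member shifts by -7.2 kcal/mol, the one of the trifluoromethyl member by -6.1 kcal/mol; the difference reads -1.1 kcal/mol at B3LYP/def2-SVP and 0.0 kcal/mol at B3LYP-D3(BJ)/def2-SVP and so changes by 1.1 kcal/mol.

In this class, where 824 pairs of 468 reactions are counted, by size, reaction energies shift by 5.6 kcal/mol in the median and differences change by 0.5 kcal/mol; eight in ten differences change by no more than 1.1 kcal/mol; a lower member can be named at B3LYP/def2-SVP in 568 pairs: at B3LYP-D3(BJ)/def2-SVP the same member is lower in 499, the other in 1, and the call is too close in 68; this pair is part of that count.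

For one more pair from the class, take the difference at B3LYP-D3(BJ)/def2-SVP to be its value at B3LYP/def2-SVP: within 1.1 kcal/mol of that value eight times out of ten; in 499 of the 568 ranked pairs the lower member stays the same; single reaction energies are shifted at least twice as much, 5.6 kcal/mol against 0.5 kcal/mol in the median; whether either level is right in itself, these counts do not say.

This pair's own difference changes by 1.1 kcal/mol between the two settings, within the rule's 1.1 kcal/mol; and a ranking is possible at B3LYP/def2-SVP (the trifluoromethyl member lower) but not at B3LYP-D3(BJ)/def2-SVP.

How often such an estimate holds was counted on some computed cases of the class; for further cases it may hold less often.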